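`C(C1=CCc2c3oc(C)cc(=O)c3c(OC[CH:7]=[CH2:8])[c:3]c2OC1)O`

B: How much energy does it take to bond C3 to C7 in this aryl radical?

A: Here is the step as drawn: `C(C1=CCc2c3oc(C)cc(=O)c3c(OC[CH:7]=[CH2:8])[c:3]c2OC1)O>>o1c(cc(=O)c2c1c1c(OCC(CO)=CC1)[c:3]1[C@H:7](COc21)[CH2:8])C`

B: Which bonds change?

A: In kind, the step is a closure of a five-membered ring by an aryl radical at an allyl group.

A: The new bond is C7-C3, and C8-C7 becomes a single bond.

B: What links C3 to C7 in the reactant?

A: C3 is a ring carbon with no hydrogen, and it carries the unpaired electron as drawn. Its neighbour in the ring bears an oxygen. That oxygen carries a methylene group, and the methylene group is bonded to C7.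

B: And C8?

A: In the reactant C8 is the terminal methylene group of the allyl unit. In the product it is a methylene end with the unpaired electron, bonded to C7.

B: How far apart are the two reacting carbons at the transition state, and what has happened to the double bond there?

A: The computed structure has a C7-C3 separation of 2.38 Å at the saddle, beside a C8-C7 distance of 1.34 Å in the transition state.

B: What are the lengths on either side of it?

A: The computation yields C8-C7 at 1.32 Å at the reactant end and C8-C7 measuring 1.49 Å in the path's last minimum. The new bond appears as C7-C3 measuring 1.52 Å at the end of the path.

B: Now the energy. How large is the barrier?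

A: For the energies, the zero is the reactant-side minimum, in gas-phase electronic energy. OrbMol v2 (a neural network potential) yielded both geometries and energies. The closure of the ring comes with a 2.6 kcal/mol barrier. The path began from a single initial conformer.

B: And what separates reactant and product?

A: The computation gives a reaction energy of -36.9 kcal/mol from start to end of the path. The potential approximates ωB97M-V in def2-TZVPD.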